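The reactant `C[C:5](=[O:9])C[C:1](=O)[N:6](C)C` carries two carbonyl groups joined through one methylene carbon. C5 is the ketone carbon: it bears a methyl group, the methylene carbon and the doubly bonded oxygen O9. C1 is the amide carbon: it bears its own carbonyl oxygen, the same methylene carbon and the nitrogen N6, which holds two methyl groups. The product `C[N:6](C)[C:5]1(C)C[C:1](=O)[O:9]1` is a lactone with a ring of four atoms, made of C5, the methylene carbon, C1 and O9. In the labelled reaction `C[C:5](C[C:1](=O)[N:6](C)C)=[O:9]>>C[C:5]1([N:6](C)C)C[C:1](=O)[O:9]1` the dimethylamino group changes its place. N6-C1 breaks. N6-C5 forms. C1-O9 forms, and this bond closes the lactone ring. C5-O9 drops to a single bond. At the saddle point the reacting atoms N6, C1, O9 and C5 make up a ring of four atoms.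

From the structures alone, the forecaster judged the product to be much less stable than the reactant. It reasoned that the amide conjugation would be given up, that the ketone carbonyl would become a saturated carbon, and that a small ring would have to be built. The transition state was therefore expected to lie late on the path, and the climb was expected to exceed that of ordinary additions between two molecules. On the sequence, the forecaster pictured O9 as the only nucleophile, whose move toward C1 should come first. The forecaster thought that the nitrogen's bond to C1 would then weaken and lengthen. Only then should N6 swing across to C5, so that the loss of N6-C1 would run ahead of the making of N6-C5. Since oxygen attack and nitrogen release would precede nitrogen capture, the forecaster expected two stages around a single saddle point.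

Two conventions are needed to follow the path. For the energies, the level is B3LYP-D3(BJ)/def2-SVP in the gas phase and the energies are given in electronic energy, unless something else is named; a barrier is counted from the minimum at the reactant end of the path. For the bonds, by bond order is meant the Wiberg bond order in the IAO basis.

The place to look near the reactant end is the nitrogen, which stands between its old partner C1 and its new partner C5: at 25% of the stretch of the path in which the bonds change the electronic energy at B3LYP-D3(BJ)/def2-SVP in the gas phase is 25.9 kcal/mol above the minimum at the reactant end of the path, with N6-C5 at 2.32 Å (bond order 0.09), C1-O9 at 2.59 Å (0.01), N6-C1 at 1.44 Å (0.99). The next thing to look at is the top of the profile, where all three distances can be read side by side. The transition state lies at 67% of the stretch of the path in which the bonds change. There, at 67% of the stretch of the path in which the bonds change the electronic energy at B3LYP-D3(BJ)/def2-SVP in the gas phase is 63.5 kcal/mol above the minimum at the reactant end of the path, with N6-C5 at 1.57 Å (bond order 0.79), C1-O9 at 2.00 Å (0.36), N6-C1 at 1.88 Å (0.47).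

On the location of the saddle point, the blind forecast that the transition state would be late does not hold: judged by how far the bond changes have come, the transition state is central. The climb from the reactant comes out as a 63.5 kcal/mol barrier in electronic energy above the minimum at the reactant end of the path at B3LYP-D3(BJ)/def2-SVP in the gas phase. A single-point energy on the same geometries yields a 61.8 kcal/mol barrier in electronic energy above the minimum at the reactant end of the path at ωB97M-V/def2-TZVP//B3LYP-D3(BJ)/def2-SVP in the gas phase. The blind forecast of 45.0 kcal/mol for the barrier in electronic energy above the minimum at the reactant end of the path at B3LYP-D3(BJ)/def2-SVP in the gas phase was 18.5 kcal/mol too low.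

What remains is the sequence of the bond changes. For the two new bonds, along the path N6-C5 changes before C1-O9. For the breaking bond and the ring closure, along the path N6-C1 changes before C1-O9. Where each change has its midpoint can be read bond by bond: N6-C5 reaches half of its change at 50% of the stretch of the path in which the bonds change, N6-C1 reaches half of its change at 59% of that stretch, and C1-O9 reaches half of its change at 75% of that stretch. The forecast that the attack of O9 on C1 would come first therefore does not hold. Concerning the two bonds at nitrogen, the blind forecast that N6-C1 would change before N6-C5 along the path has the numbers leaning against it: they put N6-C5 ahead, though not by enough on every measure for a firm call. As to the form of the path, the forecast that the path would run in two stages does not hold: the path runs in one stage.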